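Question: how high is the barrier of the step `[N-:5]=[N+:8]=[O:1].CCC[C:4]1=[CH:3]CCCC1>>CCC[C@:4]12CCCC[C@H:3]1[O:1][N:8]=[N:5]2` at levels of theory other than the one that supplied its geometries?

Answer: C4 carries the propyl chain, and C3 carries one hydrogen. Both atoms belong to the six-membered carbocycle, where the C3-C4 double bond joins them and each has a ring methylene group as its neighbour. C4 therefore bears no hydrogen at all. The other molecule is a chain of three atoms with N8 in the middle, bearing the formal positive charge. N5 stands at one end with the formal negative charge, and O1 stands at the other end with none. As drawn, from left to right, this step is a 1,3-dipolar cycloaddition of nitrous oxide to an alkene. Two bonds form, O1-C3 and N5-C4, and the propyl chain ends up on the carbon bonded to nitrogen. C3-C4 drops to a single bond, and O1-N8 drops to a single bond. At the saddle point the reacting atoms O1, N8, N5, C4 and C3 form a ring of five atoms.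

The saddle point and the minima on both sides were optimised at B3LYP-D3(BJ)/def2-SVP, and every other level is a single point on those geometries. How high does the saddle point stand at the geometry's own level? What do the three single-point levels give for it? By how much does each of them differ from the geometry's own level?

Unless the sentence names something else, read every energy as electronic energy at B3LYP-D3(BJ)/def2-SVP in the gas phase and every barrier as measured from the separated molecules. The starting figure is a 24.2 kcal/mol barrier in electronic energy above the separated molecules at B3LYP-D3(BJ)/def2-SVP in the gas phase. The first single point gives a 28.6 kcal/mol barrier in electronic energy above the separated molecules at M06-2X/6-311+G(d,p)//B3LYP-D3(BJ)/def2-SVP in the gas phase. With the same functional and another basis set, the calculation arrives at a 33.1 kcal/mol barrier in electronic energy above the separated molecules at M06-2X/def2-TZVP//B3LYP-D3(BJ)/def2-SVP in the gas phase. The remaining level, with another functional on the basis set of the first single point, yields a 28.8 kcal/mol barrier in electronic energy above the separated molecules at ωB97X-D/6-311+G(d,p)//B3LYP-D3(BJ)/def2-SVP in the gas phase.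

Now the reaction energies, in the same order of levels. The geometry's own level yields a reaction energy that comes to -8.4 kcal/mol in electronic energy between the separate, relaxed molecules of the two sides at B3LYP-D3(BJ)/def2-SVP in the gas phase. The first single point has a reaction energy that comes to -15.2 kcal/mol in electronic energy between the separate, relaxed molecules of the two sides at M06-2X/6-311+G(d,p)//B3LYP-D3(BJ)/def2-SVP in the gas phase. Next stands a reaction energy that comes to -10.6 kcal/mol in electronic energy between the separate, relaxed molecules of the two sides at M06-2X/def2-TZVP//B3LYP-D3(BJ)/def2-SVP in the gas phase. The remaining level has a reaction energy that comes to -11.9 kcal/mol in electronic energy between the separate, relaxed molecules of the two sides at ωB97X-D/6-311+G(d,p)//B3LYP-D3(BJ)/def2-SVP in the gas phase.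

What remains is the shift of each barrier against the geometry's own level, again in the same order. Set against B3LYP-D3(BJ)/def2-SVP, M06-2X/6-311+G(d,p)//B3LYP-D3(BJ)/def2-SVP raises the barrier, counted from the separated molecules, by 4.4 kcal/mol; both barriers are in electronic energy in the gas phase. Set against B3LYP-D3(BJ)/def2-SVP, M06-2X/def2-TZVP//B3LYP-D3(BJ)/def2-SVP raises the barrier, counted from the separated molecules, by 8.9 kcal/mol; both barriers are in electronic energy in the gas phase. Set against B3LYP-D3(BJ)/def2-SVP, ωB97X-D/6-311+G(d,p)//B3LYP-D3(BJ)/def2-SVP raises the barrier, counted from the separated molecules, by 4.6 kcal/mol; both barriers are in electronic energy in the gas phase.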